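`CC[C@@:5]1(C(F)F)[CH2:8][C:6](=O)[O:9]1`

The bonds at stake are C8-C5, O9-C6, C8-C6 and C5-O9, and the step that holds them is drawn as `CC[C@@:5]1(C(F)F)[CH2:8][C:6](=O)[O:9]1>>CC[C:5](C(F)F)=[O:9].O=[C:6]=[CH2:8]`. As drawn, from left to right, this step is a [2+2] cycloreversion of a beta-lactone to a ketene and a carbonyl compound.

Which of these four bonds go, and which stay? C8-C5 breaks and O9-C6 breaks. C8-C6 rises to a double bond, and C5-O9 rises to a double bond. No new connection appears anywhere in the drawing: every pair of atoms bonded in the products is already bonded in the reactant.

What is the starting molecule? The reactant, `CC[C@@:5]1(C(F)F)[CH2:8][C:6](=O)[O:9]1`, is a four-membered lactone, its ring made of three carbons and one oxygen. Going round the ring by labels, C5 is bonded to C8, C8 to C6, C6 to O9 and O9 back to C5. All four ring bonds are therefore the four bonds named at the outset, and the two that break stand opposite each other in the ring.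

What does each labelled atom carry? C5 bears an ethyl group and a difluoromethyl group besides its two ring bonds, and it is the stereocentre of the drawing. The carbon of the difluoromethyl group, right next to C5, holds two fluorines and one hydrogen. C8 is a plain methylene with two hydrogens. C6 carries a carbonyl oxygen outside the ring, and that carbon-oxygen double bond is present on both sides of the arrow. O9 has no neighbours other than C5 and C6.

Where do the atoms end up? One molecule gives two, and neither of them holds a ring. C5 and O9 leave as the carbonyl group of the ketone `CC[C:5](=[O:9])C(F)F`, with the ethyl group and the difluoromethyl group still on C5. C6 and C8 leave as the ketene `[CH2:8]=[C:6]=O`, in which C6 stands between the carbonyl oxygen and the methylene carbon C8.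

A bond's progress is the share made of its change in Wiberg bond order from end to end of the path; the energies, electronic, in the gas phase, at B3LYP-D3(BJ)/def2-SVP, count from the minimum at the reactant end of the path. The barrier comes to 55.4 kcal/mol, the reaction energy to +27.0 kcal/mol. At the saddle point C8-C5 measures 2.21 Å (bond order 0.35) and O9-C6 measures 1.85 Å (bond order 0.39). On the mean the two breaking bonds have come 64% of their way at the saddle point; the 143 steps of its class computed alike show a median of 62%, eight of ten between 55% and 68%: this step lies inside that span. These steps split at their median reaction energy, +25.4 kcal/mol: the less uphill half has its saddle points at a median of 57%, the other half at 65%: in this class the bonds have come less far at the saddle points of the less uphill steps; this step is of the more uphill half. Beside two other classes computed alike, from the most downhill on, each with its median reaction energy and the median of how far the bonds have come at its saddle points: 405 steps of the kind a 1,3-dipolar cycloaddition of a sulfine (a thiocarbonyl oxide) to an alkyne: -57.5 kcal/mol, 30%; 299 steps of the kind a 1,3-dipolar cycloaddition of a sulfine (a thiocarbonyl oxide) to an alkene: -30.6 kcal/mol, 37%; this step's own class, 143 steps: +25.4 kcal/mol, 62%. At the more reliable ωB97M-V/def2-TZVP the median reaction energy for the 1,3-dipolar cycloaddition of a sulfine to an alkyne would be about -50 kcal/mol in place of -57.5 kcal/mol. At ωB97M-V/def2-TZVP the median reaction energy for the 1,3-dipolar cycloaddition of a sulfine to an alkene would be about -27 kcal/mol in place of -30.6 kcal/mol.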